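On the board we have `c1coc(-[c:8]2nc[cH:9][n:7][n:6]2)n1.Clc1cccc([C:2]#[CH:1])c1>>Clc1cccc(-[c:2]2[c:8](-c3ncco3)nc[cH:9][cH:1]2)c1.[N:6]#[N:7]`. Let us read the drawing before anything else. In the six-membered ring of `[cH:9]1cn[c:8](-c2ncco2)[n:6][n:7]1`, C8 carries the oxazole ring and stands between N6 and the unlabelled ring nitrogen. C9 carries a hydrogen and stands next to N7, and N7 is bonded to N6. In `[CH:1]#[C:2]c1cccc(Cl)c1`, C2 carries the chlorophenyl group and C1 carries a hydrogen. The drawing joins C9 to C1 and C8 to C2, so two bonds form. C9-N7 and N6-C8 break, so two bonds break. N6 and N7 leave as `N#N`, and the other product is `Clc1cccc(-[c:2]2[cH:1][cH:9]cn[c:8]2-c2ncco2)c1`, with a new six-membered ring that contains C1, C2, C8 and C9.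

As drawn, from left to right, this step is a Diels-Alder reaction of a triazine or pyridazine with an alkyne in which dinitrogen leaves in the same kinetic step. From the saddle point the path followed at this level leads down to the aromatic ring and dinitrogen and passes the bicyclic adduct's geometry without stopping at a minimum.

We have one set of structures on the board, the saddle point and the minima on both sides, all optimised at B3LYP-D3(BJ)/def2-SVP. Every other level is a single point on those geometries. So let us ask two plain questions. What does each of the other levels do to the barrier of this one step? And how high does this saddle point stand at each of them?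

To speak of energies at all, we need a convention: energies are given in electronic energy at B3LYP-D3(BJ)/def2-SVP in the gas phase, unless something else is named, and a barrier is counted from the separated molecules.

We take the levels one functional after another, and the shifts come before the barriers. With B3LYP-D3(BJ)/def2-SVP as the reference, M06-2X/6-311+G(d,p)//B3LYP-D3(BJ)/def2-SVP gives a barrier, counted from the separated molecules, that is 5.4 kcal/mol higher, in electronic energy in the gas phase. Then, with B3LYP-D3(BJ)/def2-SVP as the reference, M06-2X/6-31G(d)//B3LYP-D3(BJ)/def2-SVP gives a barrier, counted from the separated molecules, that is 4.8 kcal/mol higher, in electronic energy in the gas phase. We move on to the next pair of levels. With B3LYP-D3(BJ)/def2-SVP as the reference, ωB97X-D/6-311+G(d,p)//B3LYP-D3(BJ)/def2-SVP gives a barrier, counted from the separated molecules, that is 6.6 kcal/mol higher, in electronic energy in the gas phase. Then, with B3LYP-D3(BJ)/def2-SVP as the reference, ωB97X-D/def2-TZVP//B3LYP-D3(BJ)/def2-SVP gives a barrier, counted from the separated molecules, that is 9.3 kcal/mol higher, in electronic energy in the gas phase.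

Now the barriers themselves, in the same order, with the geometry's own level at the head. On the geometries optimised at B3LYP-D3(BJ)/def2-SVP, the saddle point's and those of the minima on both sides, the barrier in electronic energy above the separated molecules in the gas phase comes to 13.4 kcal/mol at B3LYP-D3(BJ)/def2-SVP, 18.8 kcal/mol at M06-2X/6-311+G(d,p), 18.2 kcal/mol at M06-2X/6-31G(d), 20.0 kcal/mol at ωB97X-D/6-311+G(d,p) and 22.7 kcal/mol at ωB97X-D/def2-TZVP.

Now the reaction energies, in that order again. We begin with a reaction energy in electronic energy between the separate, relaxed molecules of the two sides at B3LYP-D3(BJ)/def2-SVP in the gas phase that comes to -98.0 kcal/mol. Beside it we write a reaction energy in electronic energy between the separate, relaxed molecules of the two sides at M06-2X/6-311+G(d,p)//B3LYP-D3(BJ)/def2-SVP in the gas phase that comes to -100.2 kcal/mol, and then a reaction energy in electronic energy between the separate, relaxed molecules of the two sides at M06-2X/6-31G(d)//B3LYP-D3(BJ)/def2-SVP in the gas phase that comes to -99.8 kcal/mol. The board closes with a reaction energy in electronic energy between the separate, relaxed molecules of the two sides at ωB97X-D/6-311+G(d,p)//B3LYP-D3(BJ)/def2-SVP in the gas phase that comes to -100.6 kcal/mol, and then a reaction energy in electronic energy between the separate, relaxed molecules of the two sides at ωB97X-D/def2-TZVP//B3LYP-D3(BJ)/def2-SVP in the gas phase that comes to -100.1 kcal/mol.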